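In the reaction `CC(C)Cc1ccc[c:8](-[c:9]2[n:1][o:6][c:7](=O)[o:3]2)c1>>CC(C)Cc1ccc[c:8]([N:1]=[C:9]=[O:3])c1.O=[C:7]=[O:6]`, the bond to be made is C8-N1 and the bonds to be broken are C8-C9, N1-O6 and C7-O3. As drawn, from left to right, this step is a loss of carbon dioxide from a dioxazolone to an isocyanate (the Lossen type). The reactant `CC(C)Cc1ccc[c:8](-[c:9]2[n:1][o:6][c:7](=O)[o:3]2)c1` is a neutral molecule of two rings joined by the single bond C8-C9. A benzene ring carries an isobutyl group and, meta to that group, the heterocycle at C8. The heterocycle has five ring atoms in the sequence C9, N1, O6, C7, O3, and O3 is bonded back to C9. C9 bears the aryl carbon C8 and its two ring neighbours, N1 and O3. N1 has no substituent beyond its two ring neighbours, C9 and O6. C7 stands between the ring oxygens O6 and O3 and carries a third oxygen, an exocyclic carbonyl oxygen that bears no label. No hydrogen stands on any atom of the heterocycle. Two of the three bonds to be broken, N1-O6 and C7-O3, lie in the heterocycle, and their loss divides it into two fragments: one of C9, N1 and O3, the other of C7, O6 and the carbonyl oxygen. The third, C8-C9, lies outside the heterocycle, and the new bond C8-N1 gives C8 a nitrogen as its partner on the benzene ring. C9-O3 rises to a double bond, and O6-C7 rises to a double bond. One molecule gives two: the isocyanate `CC(C)Cc1ccc[c:8]([N:1]=[C:9]=[O:3])c1`, whose new feature is a nitrogen on the benzene ring at C8 with C9 doubly bonded to both N1 and O3, and carbon dioxide `O=[C:7]=[O:6]`, in which C7 bears O6 and the carbonyl oxygen. In this class one molecule passes through the saddle point; level, geometries and harmonic frequencies: B3LYP-D3(BJ)/def2-SVP; an ideal gas, 298.15 K, 1 atm; barriers count from the reactant at its lowest located minimum. The Gibbs free energy of activation is the electronic barrier plus the changes in zero-point energy and thermal enthalpy, plus the entropy term, which is minus the temperature times the change in entropy. 42.1 kcal/mol in electronic energy, 37.4 kcal/mol in free energy: a correction of -4.7 kcal/mol. By itself the entropy term is -2.2 kcal/mol: on one molecule's way to the saddle point, translation and nearly all rotation stay as they were. 233 reactions of the class are counted: their median correction is -4.2 kcal/mol, and four of five run from -4.8 kcal/mol to -3.7 kcal/mol; here it lies inside that range. For a further reaction of the class: its electronic barrier less 4.2 kcal/mol, margin 0.6 kcal/mol: enough in at least four of five counted reactions. What the median correction gives here, 37.9 kcal/mol, misses the computed 37.4 kcal/mol by 0.5 kcal/mol: inside the margin.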